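The two reactants stand apart at the reactant end of the path, and no bond has yet started to change. The reaction as drawn is `C[c:9]1[n:6][cH:2][cH:4][n:5][n:10]1.C[C:3](CO)=[CH2:7]>>C[C@:9]12[N:6]=[CH:2][C@H:4]([N:5]=[N:10]1)[C@@:3](C)(CO)[CH2:7]2`. As drawn, from left to right, this step is a Diels-Alder reaction of an azine with an alkene.

The azine `C[c:9]1[n:6][cH:2][cH:4][n:5][n:10]1` is a six-membered ring of three nitrogens and three carbons. Going round it, the atoms run C9, N6, C2, C4, N5, N10, and N10 closes the ring back onto C9. C9 carries a methyl group and stands between the two nitrogens N6 and N10. C4, the opposite ring position, carries a hydrogen and has N5 and C2 as its neighbours in the ring. C2 carries a hydrogen as well, and N5 and N10 are directly bonded to each other. The alkene `[CH2:7]=[C:3](C)CO` has C7 as its methylene end, with two hydrogens, and C3 as its inner carbon, which bears a methyl group and a hydroxymethyl group. Neither of these two groups has a bond that changes in this step.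

The reacting positions of the ring are C9 and C4, and those of the alkene are C7 and C3. The pairing as drawn joins the methylene end C7 to the methyl-bearing C9, and the doubly substituted C3 to the hydrogen-bearing C4. C9-C7 forms and C4-C3 forms: two bonds form, and none breaks. Everything else is a change of bond order. C7-C3 drops to a single bond. In the ring, C9-N10, N5-C4, C9-N6 and C2-C4 each drop to a single bond, while N10-N5 and N6-C2 each rise to a double bond.

The product `C[C@:9]12[CH2:7][C@:3](C)(CO)[C@H:4]([CH:2]=[N:6]1)[N:5]=[N:10]2` is bicyclic. C9 and C4 are its bridgeheads, linked by three two-atom bridges: N6 and C2 joined by a double bond, N10 and N5 joined by a double bond, and C7 and C3 joined by a single bond. C9 now has four neighbours other than hydrogen: its methyl carbon, N6, N10 and C7. C3 has four as well: its methyl carbon, its hydroxymethyl carbon, C4 and C7. C4 keeps its hydrogen. The product is drawn with a defined configuration at C9, C4 and C3.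

Counted from the complex of the two partners, the energies are electronic, at B3LYP-D3(BJ)/def2-SVP in the gas phase; how far a bond has come is measured by the share made of its change in Wiberg bond order from end to end of the path. The step has a barrier of 26.2 kcal/mol and a reaction energy of -2.9 kcal/mol. At the saddle point C9-C7 measures 2.07 Å (bond order 0.44) and C4-C3 measures 2.19 Å (bond order 0.36). At the saddle point the two forming bonds have come 43% of their way on the mean; its class, 210 steps computed alike, has a median of 42%, with eight of ten from 39% to 44%: this step lies at the upper edge of that span, within a point of its end. Halved at the median of their reaction energies, -7.0 kcal/mol, these steps show a median of 41% at the saddle points of the more downhill half and of 43% in the other half: in this class the bonds have come less far at the saddle points of the more downhill steps; this step is of the less downhill half. Taken class by class, 87 classes computed alike: the classes' saddle points lie at a median of 27% in the third with the most downhill median reaction energies (-107.9 kcal/mol to -31.5 kcal/mol), 39% in the middle third, 51% in the third at the uphill end (-9.5 kcal/mol to +39.7 kcal/mol); this step's class, at -7.0 kcal/mol, belongs to the last third; for related steps textbooks know this direction, the more downhill the earlier the saddle point, as the Hammond postulate. On a next step of this step's class allow for 3 points to either side of the class's median: eight of ten or more of its steps lie within that; less far the more downhill that next step is. For steps of this kind the more reliable ωB97M-V/def2-TZVP puts the reaction energy about 6 kcal/mol lower than B3LYP-D3(BJ)/def2-SVP does, which would make it about -9 kcal/mol for this step. At ωB97M-V/def2-TZVP the median reaction energy for this step's class would be about -13 kcal/mol in place of -7.0 kcal/mol.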